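`C[CH:1]=[C:5]=O.COC[CH:4]=[O:9]`

Look first at the two molecules as drawn. C1 carries a methyl group and is doubly bonded to C5, and C5 carries the ketene oxygen. C4 is the aldehyde carbon: it carries a methoxymethyl group and is doubly bonded to O9. The step is `C[CH:1]=[C:5]=O.COC[CH:4]=[O:9]>>COC[C@H:4]1[C@H:1](C)[C:5](=O)[O:9]1`. Two bonds form, C1-C4 and C5-O9, and C1-C5 drops to a single bond, as does C4-O9. The product is a four-membered lactone.

What would you forecast from these structures alone? The forecaster reasoned that the methyl group would mildly raise the energy of the reacting end of the ketene. It thought that the methoxymethyl group would do little to activate the carbonyl. The forecaster argued that an uncatalysed thermal path must pay for twisting the ketene and for separating charge. For the overall energy, the forecaster reasoned that two sigma bonds replacing two pi bonds would release energy. It thought that the four-membered ring and the lost cumulated framework would take some of that back, but it was mistaken about the framework: trading a ketene's cumulated bonds for an ester group helps to release energy. The forecaster concluded that the step should be downhill overall.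

Now you need a convention: energies are given in electronic energy at ωB97M-V/def2-TZVP//B3LYP-D3(BJ)/def2-SVP in the gas phase, unless something else is named, and a barrier is counted from the separated molecules. How high is the saddle point? The calculation arrives at a barrier of 21.9 kcal/mol in electronic energy above the separated molecules at ωB97M-V/def2-TZVP//B3LYP-D3(BJ)/def2-SVP in the gas phase. The blind forecast of 32.0 kcal/mol for the barrier in electronic energy above the separated molecules at ωB97M-V/def2-TZVP//B3LYP-D3(BJ)/def2-SVP in the gas phase came out 10.1 kcal/mol too high. And what do you find at the product end? There you meet a reaction energy in electronic energy between the separate, relaxed molecules of the two sides at ωB97M-V/def2-TZVP//B3LYP-D3(BJ)/def2-SVP in the gas phase that comes to -37.0 kcal/mol. For the energy of the whole step, the blind forecast of -26.0 kcal/mol for the reaction energy in electronic energy between the separate, relaxed molecules of the two sides at ωB97M-V/def2-TZVP//B3LYP-D3(BJ)/def2-SVP in the gas phase came out 11.0 kcal/mol too high.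

So far you have seen bare electronic energy, so let us go through the other kinds. Zero-point energy is the vibrational energy that a molecule keeps even in its lowest state. Next comes a barrier of 23.5 kcal/mol in electronic energy with zero-point energy above the separated molecules at ωB97M-V/def2-TZVP//B3LYP-D3(BJ)/def2-SVP in the gas phase. Then you reach a barrier of 22.8 kcal/mol in enthalpy above the separated molecules at ωB97M-V/def2-TZVP//B3LYP-D3(BJ)/def2-SVP in the gas phase. The calculation continues with a barrier of 35.5 kcal/mol in free energy (harmonic, 1 atm) above the separated molecules at ωB97M-V/def2-TZVP//B3LYP-D3(BJ)/def2-SVP in the gas phase. What about the treatment of low modes? Here you read a barrier of 36.2 kcal/mol in free energy (low modes after Grimme, 1 atm) above the separated molecules at ωB97M-V/def2-TZVP//B3LYP-D3(BJ)/def2-SVP in the gas phase. The standard state is the final switch. The harmonic treatment gives a barrier of 33.6 kcal/mol in free energy (harmonic, 1 M) above the separated molecules at ωB97M-V/def2-TZVP//B3LYP-D3(BJ)/def2-SVP in the gas phase. The Grimme treatment gives a barrier of 34.3 kcal/mol in free energy (low modes after Grimme, 1 M) above the separated molecules at ωB97M-V/def2-TZVP//B3LYP-D3(BJ)/def2-SVP in the gas phase.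

Where does your count begin? Counted from the complex of the two partners the barrier in electronic energy at B3LYP-D3(BJ)/def2-SVP in the gas phase is 4.3 kcal/mol higher than counted from the separated molecules. Keep basis-set superposition in mind: with a double-zeta basis, partners that sit close use each other's basis functions, so the complex and the saddle point both come out a few kcal/mol too low relative to the separated molecules. Now return to the convention of the opening numbers and take the complex as your zero. With that zero, the calculation reaches a barrier of 25.4 kcal/mol in electronic energy above the complex of the two partners at ωB97M-V/def2-TZVP//B3LYP-D3(BJ)/def2-SVP in the gas phase. The free-energy count from the same zero comes to a barrier of 29.8 kcal/mol in free energy (harmonic, 1 atm) above the complex of the two partners at ωB97M-V/def2-TZVP//B3LYP-D3(BJ)/def2-SVP in the gas phase.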